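What does it cost to close a new ring across a carbonyl group here? The step as drawn is `C[C:8]#[N+:1][S-:3].C1C[C:4](=[O:9])C1>>C[C:8]1=[N:1][S:3][O:9][C:4]12CCC2`. As drawn, from left to right, this step is a 1,3-dipolar cycloaddition of a nitrile sulfide to a carbonyl group. This way round is computed here as a rival to the other one; whether partners of these two kinds take it in an experiment is not said here. Partner A is `C[C:8]#[N+:1][S-:3]`, which bears N1, S3 and C8, and partner B is `[O:9]=[C:4]1CCC1`, which bears C4 and O9.

Start with what the drawing settles. C8 carries a methyl group and is bound to N1 by a triple bond. N1 bears the formal positive charge, and S3, bound to N1, bears the formal negative one. Partner B is a ketone with a four-membered ring, and C4 is double-bonded to O9. Two bonds form: C8-C4 and S3-O9. C4-O9 drops to a single bond, and C8-N1 is drawn triple on the left and double on the right. The product holds a five-membered ring that shares one carbon with the four-membered ring.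

The drawing leaves the rest open. How long are the forming bonds at the saddle point? The optimised structure has C8-C4 at 1.98 Å and S3-O9 at 2.49 Å at the transition state. How far has each one come in bonding terms? Here, bond orders are Wiberg bond orders in the IAO basis and charges are IAO charges, at B3LYP-D3(BJ)/def2-SVP. The saddle point carries C8-C4 with a bond order of 0.43 at the transition state and S3-O9 with a bond order of 0.25. C8-C4 has covered 44% of the way to its product bond order, and S3-O9 has covered 30% of the way to its product bond order. What remains of the old multiple bonds? The same structure has C8-N1 with a bond order of 2.04 and C4-O9 with a bond order of 1.56. Where does this place the saddle point on the path? This is an early transition state, and the path has a single stage.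

Which partner gives electrons on the way there? Partner A has given up 0.21 e of charge at the transition state, and partner B has taken up 0.21 e of charge at the transition state. Can one atom of partner A be checked? The path has S3 with a charge of -0.13 e at the reactant end of the path and S3 with a charge of 0.22 e at the transition state. Which pairing of frontier orbitals lies closer? The gap from the HOMO of partner A to the LUMO of partner B at B3LYP-D3(BJ)/def2-SVP, 5.0 eV, is smaller than the gap from the HOMO of partner B to the LUMO of partner A at B3LYP-D3(BJ)/def2-SVP, 6.6 eV.

Now the cost itself. For the height of the step, energies are given in free energy (low modes after Grimme, 1 atm) at ωB97M-V/def2-TZVP//B3LYP-D3(BJ)/def2-SVP in the gas phase, unless something else is named, and a barrier is counted from the separated molecules. The calculation gives a 37.0 kcal/mol barrier in free energy (low modes after Grimme, 1 atm) above the separated molecules at ωB97M-V/def2-TZVP//B3LYP-D3(BJ)/def2-SVP in the gas phase. Where does the step end? It closes with a reaction energy in free energy (low modes after Grimme, 1 atm) between the separate, relaxed molecules of the two sides at ωB97M-V/def2-TZVP//B3LYP-D3(BJ)/def2-SVP in the gas phase that comes to -5.9 kcal/mol.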